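If you swap a methyl group for a tert-butyl, an acetyl or a trifluoromethyl group one carbon away from a small ring, how high does the barrier for losing a nitrogen molecule stand?

Start with the drawing. Here is the reaction of the methyl member: `CC[C@@:7]1([Cl:6])[N:1]=[N:4]1>>CC[C:7][Cl:6].[N:1]#[N:4]`. What do you see on the left? The molecule holds a ring of three atoms, one carbon and two nitrogens. The ring carbon is C7, and the nitrogens are N1 and N4. C7 carries four bonds: one to each nitrogen, one to the chlorine Cl6 and one to the chain. And on the right? You see two separate molecules: the nitrogen molecule, made of N1 and N4, and a fragment in which C7 keeps Cl6 and the chain. Which bonds must go? C7-N1 breaks and C7-N4 breaks, and the ring is gone. N1-N4 is drawn as a double bond on the left and as a triple bond on the right. All four members undergo this same change, and the labels C7, Cl6, N1 and N4 mean the same atoms throughout.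

Now meet the other three reactants: the tert-butyl member `CC(C)(C)C[C:7]1([Cl:6])[N:1]=[N:4]1`, the acetyl member `CC(=O)C[C:7]1([Cl:6])[N:1]=[N:4]1` and the trifluoromethyl member `FC(F)(F)C[C:7]1([Cl:6])[N:1]=[N:4]1`. What differs, and where does it sit? Lay them beside `CC[C:7]1([Cl:6])[N:1]=[N:4]1`. The ring, the chlorine and the methylene carbon bound to C7 are common to all four. The varied group stands on that methylene carbon, one atom removed from C7, and it touches none of the reacting atoms.

Each varied group is bound to the methylene carbon through a carbon atom of its own, and this gives you a way to sort them. In the methyl group that carbon carries three hydrogens, in the tert-butyl group three methyl groups, and in the trifluoromethyl group three fluorines. In the acetyl group it carries a doubly bonded oxygen and a methyl group. Sort by element and you get another grouping: the varied group holds just carbon and hydrogen in the methyl and tert-butyl members, brings in oxygen in the acetyl member and brings in fluorine in the trifluoromethyl member.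

Three things are open now. How high is the barrier in each member? Does another quantity shift from one member to the next? And what do the two breaking bonds look like at the transition state, given that the drawing gives N1 and N4 the same neighbours?

Take the barriers. We need energies from here on, and one convention covers them: the level is ωB97M-V/def2-TZVP//B3LYP-D3(BJ)/def2-SVP in the gas phase and the energies are given in electronic energy, unless something else is named; a barrier is counted from the reactant at its lowest located minimum. The calculation lines the four up in rising order of the barrier in electronic energy above the reactant at its lowest located minimum at ωB97M-V/def2-TZVP//B3LYP-D3(BJ)/def2-SVP in the gas phase: the methyl member, 35.0 kcal/mol, and the tert-butyl member, 35.0 kcal/mol, and the trifluoromethyl member, 35.5 kcal/mol, and the acetyl member, 35.6 kcal/mol, about the same. What separates the members is a range of 0.6 kcal/mol between the lowest and the highest value of the barrier in electronic energy above the reactant at its lowest located minimum at ωB97M-V/def2-TZVP//B3LYP-D3(BJ)/def2-SVP in the gas phase in the series.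

You now have one barrier per member. Keep those values in mind and ask about one other quantity at a time.

Begin with the two ends of the equation. On the left of each stands one molecule, on the right two. The varied group comes through unchanged as drawn: it sits on the same methylene carbon in the product fragment, and nothing in it breaks or forms. How much energy lies between the two sides? The computed values stand in rising order of the reaction energy in electronic energy between the separate, relaxed molecules of the two sides at ωB97M-V/def2-TZVP//B3LYP-D3(BJ)/def2-SVP in the gas phase: the tert-butyl member, 6.7 kcal/mol, and the acetyl member, 7.5 kcal/mol, about the same; the methyl member, 8.7 kcal/mol, and the trifluoromethyl member, 9.2 kcal/mol, about the same.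

Now step inside the reaction. Both C7-N1 and C7-N4 break in this one step, and the saddle point between reactant and products holds each of them at some definite length. How long are they? In the optimised structures, in rising order of the length of C7-N1 at the transition state: the methyl member, 1.76 Å, and the acetyl member, 1.77 Å, and the tert-butyl member, 1.78 Å, about the same; the trifluoromethyl member, 2.08 Å. For the other ring bond, in rising order of the length of C7-N4 at the transition state: the trifluoromethyl member, 1.77 Å; the acetyl member, 2.07 Å, and the methyl member, 2.07 Å, and the tert-butyl member, 2.07 Å, about the same.

Lengths give you one view of these two bonds, and bond orders give you another. For those, the bond orders are of Wiberg's kind, in the IAO basis, at B3LYP-D3(BJ)/def2-SVP. How much of its change in bond order has each bond made at the transition state? The calculation has in rising order of the share of its change in bond order that C7-N1 has made at the transition state: the methyl member, 34%, and the acetyl member, 36%, and the tert-butyl member, 36%, about the same; the trifluoromethyl member, 49%. On the other side of the ring, in rising order of the share of its change in bond order that C7-N4 has made at the transition state: the trifluoromethyl member, 35%; the methyl member, 47%, and the tert-butyl member, 48%, and the acetyl member, 49%, about the same.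

And where on the path does the transition state stand? The transition state is central in all four members.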